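Exam question: trace the step `C[N:6]1[C:1](=[O:4])[C:7](=O)[C:2](Cl)=[C:9]1C1OCCO1>>C/[N:6]=[C:9](\C1OCCO1)[C:2](Cl)=[C:7]=O.[C-:1]#[O+:4]` from the reactant end of its path to the product end, and state where the transition state lies and how high the barrier stands.

The reactant holds a five-membered ring. Its ring atoms run N6, C1, C7, C2, C9 and back to N6. N6 carries a methyl group. C1 carries O4 as a carbonyl oxygen, and its neighbour C7 carries a second carbonyl oxygen. C2 carries a chlorine atom and is double-bonded to C9, and C9, the other neighbour of N6, carries a dioxolane ring. As drawn, from left to right, this step is a loss of carbon monoxide from a pyrrole-2,3-dione to an imidoylketene.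

C1 stands between N6 and C7, and the drawing takes it out of the ring: N6-C1 breaks and C1-C7 breaks. C1 leaves with O4 as `[C-]#[O+]`. The remaining atoms stay joined as `C/[N:6]=[C:9](/[C:2](Cl)=[C:7]=O)C1OCCO1`. In that drawing, N6-C9 rises to a double bond, C7-C2 rises to a double bond and C2-C9 drops to a single bond. The methyl group stays on N6, the chlorine atom on C2 and the dioxolane ring on C9.

Unless something else is named, an energy here is an electronic energy at B3LYP-D3(BJ)/def2-SVP in the gas phase and a barrier is counted from the minimum at the reactant end of the path. Charges are IAO charges and bond orders are Wiberg bond orders in the IAO basis. The path has a single stage.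

Where on the path does the transition state lie? The transition state comes at 63% of the stretch of the path in which the bonds change. The atom to look at there is C1, with its bonds N6-C1 and C1-C7. 63% into the stretch of the path in which the bonds change, the electronic energy at B3LYP-D3(BJ)/def2-SVP in the gas phase stands at 52.4 kcal/mol above the minimum at the reactant end of the path; N6-C1 is 2.18 Å long (bond order 0.26), C1-C7 is 2.38 Å long (0.18).

How far have the two breaking bonds come at this point? The two breaking bonds have made 79% of their change in bond order at the transition state, on average: by that measure (under 40% early, over 60% late) it is late; where it lies on the way, in per cent of the stretch, is another measure.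

How high is the barrier? The step has a 52.4 kcal/mol barrier above the minimum at the reactant end of the path, in electronic energy at B3LYP-D3(BJ)/def2-SVP in the gas phase. Beside it stands a 50.2 kcal/mol barrier above the minimum at the reactant end of the path, in electronic energy at ωB97M-V/def2-TZVP//B3LYP-D3(BJ)/def2-SVP in the gas phase.

Then C1 is the atom to look at once more, again with N6-C1 and C1-C7. 98% into the stretch of the path in which the bonds change, the electronic energy at B3LYP-D3(BJ)/def2-SVP in the gas phase stands at 49.4 kcal/mol above the minimum at the reactant end of the path; N6-C1 is 2.51 Å long (bond order 0.11), C1-C7 is 2.80 Å long (0.03). The path goes on beyond the point at 98% of that stretch: the energy there is still 4.5 kcal/mol above the minimum at the product end of the path. The step has a 44.9 kcal/mol reaction energy between the minima at the two ends of the path, in electronic energy at B3LYP-D3(BJ)/def2-SVP in the gas phase. B3LYP-D3(BJ)/def2-SVP puts this step's reaction energy too high: on the same geometries ωB97M-V/def2-TZVP gives +36.8 kcal/mol.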